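Let us put the step on the board: `C1(N(CCN(c2cc(-c3c[c:8]([Cl:1])c4c(ncnn34)N)ccc2OC)C1=O)C(=O)C)(C)C.c1cccc[c:7]1[O-:9]>>c1cc[c:7](cc1)[O:9][c:8]1c2n(ncnc2N)c(c1)-c1ccc(OC)c(c1)N1C(C(C)(N(CC1)C(=O)C)C)=O.[Cl-:1]`. On the left, C8 carries the chlorine Cl1 and belongs to the fused ring system of the substrate. One neighbour of C8 is a ring carbon bearing a hydrogen; the other is a ring-fusion carbon, and next to that stands the ring carbon with the amino group. The substituted aryl group is attached one ring carbon beyond the hydrogen-bearing neighbour. On the phenoxide, O9 bears the negative charge and is bonded to C7 of the phenyl ring. On the right, O9 is bonded to C8, and Cl1 appears as chloride. So C8-O9 forms and C8-Cl1 breaks. What happens here is an attack of an anion on a halogen-bearing aromatic carbon.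

How high is the saddle point between these two sides? And when we quote that height, which kind of energy do we mean, and counted from where?

Let us fix our terms: numbers mean gas-phase electronic energy, counted from the separated molecules, save where noted. OrbMol v2 (a neural network potential) provided the energies and coordinates. In those terms the saddle point stands at a barrier of 5.9 kcal/mol in electronic energy above the separate molecules. The path started from a single initial conformer.

Now we leave bare electronic energy for the next kind that our calculation holds. The treatment of low modes after Grimme gives each vibration an entropy between that of a harmonic oscillator and that of a free rotor, closer to the rotor the softer the vibration, and it leaves zero-point energy and enthalpy harmonic. Free energy (1 atm, 298 K, Grimme's treatment of low modes) instead of electronic energy raises the barrier measured from the isolated molecules by 13.2 kcal/mol. The saddle point then stands at a barrier of 19.1 kcal/mol in free energy above the isolated molecules.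

Now the other question: from where is the barrier counted? So far the zero has been the separated molecules. The two partners also form a minimum of their own, one structure that holds both, and that offers a second zero. On that count the computation yields a barrier of 30.8 kcal/mol in electronic energy above the partners' complex. From the complex of the two partners the electronic barrier is 24.9 kcal/mol higher than from the separated molecules. For the free energy, the same saddle point stands at a barrier of 29.7 kcal/mol in free energy above the complex of both partners.

The step has a reaction energy of -16.0 kcal/mol in electronic energy between the two end minima, with the products still together as one complex (a count from the complex of the reactants, not from the isolated molecules). The potential approximates ωB97M-V/def2-TZVPD. The energy of the saddle point was lowered by three tenths of a kcal/mol, to match DFT on related steps.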